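`O1C(C=Cc2c(O)c3C(Oc4c(Oc3cc12)[c:1]c(c(OC)c4CC=C(C)C)OC[CH:8]=[CH2:4])=O)(C)C`

How close do C1 and C4 stand at the transition state of this step, and how high is its barrier? The step as drawn is `O1C(C=Cc2c(O)c3C(Oc4c(Oc3cc12)[c:1]c(c(OC)c4CC=C(C)C)OC[CH:8]=[CH2:4])=O)(C)C>>O=C1c2c(c3c(cc2Oc2c(O1)c(CC=C(C)C)c(c1[c:1]2[CH2:4][CH:8]CO1)OC)OC(C)(C=C3)C)O`. In kind, the step is an attack of an aryl radical on an allyl group that makes a six-membered ring. In the reactant, the radical centre is C1, a carbon of the aryl ring. One ring neighbour of C1 carries the allyloxy group, and the next ring carbon beyond that one bears a methoxy group. From the allyloxy oxygen the chain runs through a methylene group to C8, and C8 is double-bonded to the terminal carbon C4. The molecule holds other double bonds, including the one in the prenyl group, but the drawn change involves the allyl group alone. C4-C1 forms, and no bond breaks. C4-C8 drops to a single bond, and the radical centre in the product is C8.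

How far apart are the reacting carbons at the saddle point, and how much has the double bond stretched? The allyl group of the reactant has a C4-C8 length of 1.32 Å at the reactant end. The saddle point shows a C4-C1 distance of 2.33 Å in the transition state, along with C4-C8 at 1.34 Å at the saddle. The closed ring has C4-C1 at 1.51 Å at the product end, along with a C4-C8 length of 1.48 Å in the path's last minimum.

How high is the barrier? For the energies, barriers start from the starting minimum, in gas-phase electronic energy. OrbMol v2 (a neural network potential) provided both energies and geometries. This ring closure has a barrier that comes to 5.8 kcal/mol. Where does the product lie in energy? This step carries a -41.8 kcal/mol reaction energy between the path's two minima. The barrier is that of one initial conformer. The potential was built to copy ωB97M-V with def2-TZVPD.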